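I start with the structures. One partner is `C[C:9](=O)[O:6][N:1]=[O:4]`. Its carbonyl carbon C9 carries a methyl group, a doubly bonded oxygen and the single-bonded oxygen O6. O6 is the bridge to nitrogen N1, and N1 carries the terminal oxygen O4 by a double bond. The other partner is `[H][H]`, with the atoms Ha and Hb.

Now the products, `C[CH:9]=O` and `[O:6]=[NH+:1][O-:4]`. C9 keeps its methyl group and its carbonyl oxygen and bears Ha in place of O6. N1 bears Hb and keeps both O4 and O6. I write the bookkeeping down. Ha-Hb breaks. C9-O6 breaks. C9-Ha forms. N1-Hb forms. As drawn, N1 ends with a positive formal charge and O4 with a negative one.

I trace the reacting atoms at the saddle point: C9, O6, N1, Hb, Ha and back to C9. Five of the six named atoms form a ring there. O4 hangs on N1 outside that ring.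

The saddle point and the minima on both sides were optimised at B3LYP-D3(BJ)/def2-SVP in the gas phase. The other levels are single points on those geometries.

What is open? How high is the barrier at the geometry's own level? What do the other levels give for it, and for the reaction energy? By how much do they differ?

I need a convention for the energies: unless something else is named, an energy here is an electronic energy at B3LYP-D3(BJ)/def2-SVP in the gas phase, and a barrier is counted from the separated molecules.

Barriers come next. In the calculation, with the saddle point and the minima on both sides kept as optimised at B3LYP-D3(BJ)/def2-SVP, the barrier in electronic energy above the separated molecules in the gas phase comes to 43.5 kcal/mol at B3LYP-D3(BJ)/def2-SVP, 46.0 kcal/mol at B3LYP/def2-SVP and 54.5 kcal/mol at M06-2X/def2-TZVP.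

Then the reaction energies, one level at a time. The geometry's own level has a reaction energy in electronic energy between the separate, relaxed molecules of the two sides at B3LYP-D3(BJ)/def2-SVP in the gas phase that comes to 3.1 kcal/mol. Next I note a reaction energy in electronic energy between the separate, relaxed molecules of the two sides at B3LYP/def2-SVP//B3LYP-D3(BJ)/def2-SVP in the gas phase that comes to 1.9 kcal/mol. The third entry is a reaction energy in electronic energy between the separate, relaxed molecules of the two sides at M06-2X/def2-TZVP//B3LYP-D3(BJ)/def2-SVP in the gas phase that comes to 5.5 kcal/mol.

Now the shifts in the barrier. For the dispersion term, at B3LYP-D3(BJ)/def2-SVP, in electronic energy, the D3(BJ) dispersion term lowers the barrier, counted from the separated molecules, by 2.5 kcal/mol. For the other level, in electronic energy in the gas phase, the change from B3LYP-D3(BJ)/def2-SVP to M06-2X/def2-TZVP//B3LYP-D3(BJ)/def2-SVP raises the barrier, counted from the separated molecules, by 10.9 kcal/mol.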